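Bonds by their labels, as drawn in `C[c:6]1o[c:5](C)[cH:2][cH:7]1.C1CC1[CH:1]=[S:4]>>C[C@@:6]12O[C@@:5](C)([CH:2]=[CH:7]1)[S:4][C@@H:1]2C1CC1`: C6-C1 and C5-S4 are the two that form. C1-S4 drops to a single bond, C6-C7 drops to a single bond, C2-C5 drops to a single bond, and C7-C2 rises to a double bond. The diene `C[c:6]1[cH:7][cH:2][c:5](C)o1` carries one methyl group on C5 and another on C6, and the thiocarbonyl compound `[S:4]=[CH:1]C1CC1` carries a cyclopropyl group on C1. The ring oxygen stays bonded to C5 and C6, and in `C[C@:6]12[CH:7]=[CH:2][C@:5](C)(O1)[S:4][C@@H:1]2C1CC1` it bridges them. As drawn, from left to right, this step is a hetero-Diels-Alder reaction of a diene with a thiocarbonyl compound. At the transition state the reacting atoms C6, C7, C2, C5, S4 and C1 form a ring of six atoms, and its shape is exo.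

What has to be known before this step can be given a barrier? From which zero is the climb counted? Does its height stay put when the level of theory changes on the same structures? And where does the path end?

A barrier needs its terms stated. Throughout, unless the sentence names something else, read every energy as electronic energy at ωB97M-V/def2-TZVP on geometries from B3LYP-D3(BJ)/def2-SVP in the gas phase and every barrier as measured from the separated molecules. The saddle point of this step carries a 10.4 kcal/mol barrier above the separated molecules, in electronic energy at ωB97M-V/def2-TZVP//B3LYP-D3(BJ)/def2-SVP in the gas phase.

That count takes the partners as still apart. Yet the path itself starts from a complex of the two. The climb out of that minimum comes to a 15.3 kcal/mol barrier above the complex of the two partners, in electronic energy at ωB97M-V/def2-TZVP//B3LYP-D3(BJ)/def2-SVP in the gas phase. How far apart do the two zeros lie on the level of the geometries? Counted from the complex of the two partners the barrier in electronic energy at B3LYP-D3(BJ)/def2-SVP in the gas phase is 7.2 kcal/mol higher than counted from the separated molecules. Keep basis-set superposition in mind: with a double-zeta basis, partners that sit close use each other's basis functions, so the complex and the saddle point both come out a few kcal/mol too low relative to the separated molecules.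

That leaves the level. The structures stay fixed, and only the energy evaluation changes. What does each level report for them? One set of structures, the saddle point and the minima on both sides as optimised at B3LYP-D3(BJ)/def2-SVP, gives a barrier in electronic energy above the separated molecules in the gas phase of 7.5 kcal/mol at B3LYP-D3(BJ)/def2-SVP, 18.9 kcal/mol at B3LYP/6-31G(d), 8.1 kcal/mol at M06-2X/6-31G(d), 7.2 kcal/mol at PBE0-D3(BJ)/def2-TZVP and 10.4 kcal/mol at ωB97M-V/def2-TZVP.

What does each change amount to, held against the level of the geometries? In electronic energy in the gas phase, the change from B3LYP-D3(BJ)/def2-SVP to B3LYP/6-31G(d)//B3LYP-D3(BJ)/def2-SVP raises the barrier, counted from the separated molecules, by 11.4 kcal/mol. Next in the comparison, in electronic energy in the gas phase, the change from B3LYP-D3(BJ)/def2-SVP to M06-2X/6-31G(d)//B3LYP-D3(BJ)/def2-SVP moves the barrier, counted from the separated molecules, by 0.6 kcal/mol: the two values count as about the same. And for the third pairing, in electronic energy in the gas phase, the change from B3LYP-D3(BJ)/def2-SVP to PBE0-D3(BJ)/def2-TZVP//B3LYP-D3(BJ)/def2-SVP moves the barrier, counted from the separated molecules, by 0.3 kcal/mol: the two values count as about the same.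

One question is still open: where does the step lead? The product end of the path has C6-C1 and C5-S4 in place. The step has a -0.6 kcal/mol reaction energy between the minima at the two ends of the path, in electronic energy at B3LYP-D3(BJ)/def2-SVP in the gas phase. The path shows a -7.9 kcal/mol reaction energy between the minima at the two ends of the path, in electronic energy at ωB97M-V/def2-TZVP//B3LYP-D3(BJ)/def2-SVP in the gas phase.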